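Which groups sit at the reacting atoms? In `C=CC[N+:7](=[CH2:4])[O-:3].COC(=O)[CH:8]=[CH2:9]>>C=CC[N:7]1[CH2:4][C@H:8](C(=O)OC)[CH2:9][O:3]1`, N7 of the first molecule carries an allyl group, a double bond to the methylene carbon C4, and O3. A formal plus charge stands on N7 and a formal minus charge on O3. In the second molecule, C8 carries one hydrogen and the methyl ester group, and C9 is the methylene end of the double bond.

The step drawn here, read from left to right, is a 1,3-dipolar cycloaddition of a nitrone to an alkene.

Which atoms meet? The nitrone has C4 and O3 as its two ends, with N7 between them. The alkene has C8 and C9 as its two ends. As drawn, C4 meets C8, the carbon with the ester group, and O3 meets the methylene end C9.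

Which bonds change? Two bonds form: C4-C8 and O3-C9. In the same step the C4-N7 double bond drops to a single bond, and the C8-C9 double bond drops to a single bond.

Which parts stay as they are? The double bond of the allyl group is drawn alike on both sides of the arrow, and so is the carbonyl of the ester group.

What shape does the saddle point have? There the reacting atoms form a ring of five atoms, and the shape is endo, with the carbonyl of the ester group s-cis to the C8-C9 double bond.

What is new in the product? A ring closes through N7, C4, C8, C9 and O3, and the formal charges are gone. O3 now bears N7 and C9, and C8, a stereocentre as drawn, bears its hydrogen, the ester group, C4 and C9.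

Geometries from B3LYP-D3(BJ)/def2-SVP; on them electronic energies in the gas phase, barriers from the complex of the two partners. The two molecules first bind to a complex that lies 10.9 kcal/mol below them at B3LYP-D3(BJ)/def2-SVP; the saddle point lies above that complex and 1.3 kcal/mol below the separated molecules: hence the barriers here count from the complex. The depth of the complex is no sharp number here: in a double-zeta basis close partners borrow each other's basis functions, and that lowers both the complex and the transition state by a few kcal/mol against the separated molecules.

+2.4 kcal/mol: by so much this step's barrier moves from B3LYP-D3(BJ)/def2-SVP, 9.6 kcal/mol, to B3LYP-D3(BJ)/def2-TZVP, 12.0 kcal/mol. Over 386 steps of the class, computed alike, that change has a median of +2.5 kcal/mol; its middle eight tenths run from +1.7 kcal/mol to +3.1 kcal/mol: this step lies inside that span. For a next step of this class computed alike: add the class's median to the barrier at B3LYP-D3(BJ)/def2-SVP and allow for 0.8 kcal/mol: in eight of ten or more of these steps the sum lay that near the barrier at B3LYP-D3(BJ)/def2-TZVP. For this step too the sum came within the allowance: 12.1 kcal/mol, 0.1 kcal/mol from its barrier at B3LYP-D3(BJ)/def2-TZVP; taken as it is, the barrier at B3LYP-D3(BJ)/def2-SVP misses that at B3LYP-D3(BJ)/def2-TZVP by 2.4 kcal/mol; this step is one of the 386 steps counted.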